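Problem. Hydrogen adds to an enol ether in the step `C[C:1](OC(O)(O)[CH3:3])=[CH2:9].[H][H]>>C[CH:1](OC(O)(O)[CH3:3])[CH3:9]`. How high is the barrier, and is the transition state early, central or late? On the convention: unless something else is named, an energy here is an electronic energy at B3LYP-D3/TZVP in the gas phase, and a barrier is counted from the separate reactants, each as the data set optimised it on its own. The RGD1 data set reports no path followed from this saddle point at a DFT level; it assigned the saddle point to this reaction with a trained classifier; the energies, at B3LYP-D3/TZVP, are the set's own, and the bond orders and charges are ours, at B3LYP-D3(BJ)/def2-SVP on the set's geometries.

Solution. Begin with the drawn structures. The reactant `[CH2:9]=[C:1](C)OC([CH3:3])(O)O` has a double bond between C1 and C9; C1 also bears a methyl group and the ether oxygen. That oxygen is tied to a carbon with two hydroxyl groups and the methyl group C3, and H3 is one of the hydrogens on C3. The other reactant is `[H][H]`, made of Ha and Hb. In the product `C[CH:1]([CH3:9])OC([CH3:3])(O)O` the alkene carbons are saturated, yet the two hydrogens of the hydrogen molecule do not both sit on them. Hb is on C9, so C9-Hb forms. The hydrogen on C1 is H3, which came from the methyl group: C3-H3 breaks and C1-H3 forms. The gap on C3 is filled by Ha, so C3-Ha forms, and Ha-Hb breaks. C1-C9 drops to a single bond. Counting round, C1, C9, Hb, Ha, C3 and H3 make a ring of six reacting atoms at the saddle point.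

What does that ring look like at the saddle point? The calculation gives 1.72 Å for C3-Ha and 1.54 Å for C9-Hb and 1.29 Å for C1-H3 and 0.91 Å for Ha-Hb and 1.42 Å for C3-H3 at the transition state.

How far has each bond changed there? On what the words mean: the charges are IAO charges and the bond orders are of Wiberg's kind, in the IAO basis, at B3LYP-D3(BJ)/def2-SVP on the data set's geometries. Take the hydrogen handed from C3 to C1: C3-H3 has made 56% of its change in bond order at the transition state, and C1-H3 has made 54% of its change in bond order. For this pair, C3-H3 and C1-H3 are about equally far along at the transition state. Turn to the hydrogen molecule and its two new contacts: Ha-Hb has made 43% of its change in bond order at the transition state, C9-Hb has made 40% of its change in bond order, and C3-Ha has made 32% of its change in bond order. At C3, where one hydrogen replaces another, at the transition state, C3-H3 is further along than C3-Ha. The alkene bond shows a bond order of 1.32 for C1-C9 at the transition state.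

Where does that place the saddle point between the two sides? Over the whole ring, the several forming and breaking bonds have made 45% of their change in bond order on average, and this is a central transition state.

How high is the climb? The calculation gives a barrier of 79.5 kcal/mol in electronic energy at B3LYP-D3/TZVP in the gas phase (above the separate reactants, each as the data set optimised it on its own). What does the hydrogenation return overall? It comes out with a reaction energy of -33.4 kcal/mol in electronic energy at B3LYP-D3/TZVP in the gas phase (between the molecules of the two sides, each as the data set optimised it on its own). For the way back, the calculation gives a reverse barrier of 112.9 kcal/mol in electronic energy at B3LYP-D3/TZVP in the gas phase (above the product as the data set optimised it on its own).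

In short: a barrier of 79.5 kcal/mol in electronic energy at B3LYP-D3/TZVP in the gas phase (above the separate reactants, each as the data set optimised it on its own); a central transition state.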